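In the drawn reaction, `c1(Cl)ccc2c(S(=O)(NC(=N2)NC[CH:2]=[CH2:8])=O)c1.[N+:5](#[C:4]C1CCCCC1)[O-:7]>>N(C1=Nc2c(S(=O)(=O)N1)cc(cc2)Cl)C[C@H:2]1[O:7][N:5]=[C:4](C2CCCCC2)[CH2:8]1`, the groups on the reacting atoms can be read directly from the structures. The alkene of the substrate has two different ends. C8 is a methylene end that carries no substituent, and C2 bears one hydrogen and a methylene group joined to an amine nitrogen. That amine nitrogen stands on a ring carbon flanked by two ring nitrogens. This carbon belongs to a six-membered ring that contains a sulfonyl group and is fused to a chlorinated benzene ring. In the cyclohexyl nitrile oxide, C4 bears the cyclohexyl group and is triply bonded to N5. N5 carries a formal positive charge, and O7, bonded to N5, carries a formal negative charge.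

The product shows which ends are joined: C4 is bonded to the bare end C8, and O7 is bonded to the substituted carbon C2. Two bonds form, C8-C4 and C2-O7, and none is drawn as breaking. C8-C2 becomes a single bond, and C4-N5, triple in the reactant, is drawn double in the product. The product holds a new five-membered ring with an oxygen and a nitrogen side by side. The drawing shows a cycloaddition of a nitrile oxide to a terminal alkene.

Several questions are open. How far apart are the atoms of each new bond at the transition state? What bond orders do the new and the old bonds have there? How high does the barrier lie, and where does the step end? Behind the energies and coordinates stands OrbMol v2, which is a neural network potential. The potential imitates ωB97M-V/def2-TZVPD. Energies and geometries both include a correction from a small network trained on related steps at the potential's target DFT level.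

The transition state has C8-C4 measuring 2.12 Å and C2-O7 at 2.23 Å in the transition state. For comparison, the computation returns C8-C4 measuring 1.51 Å at the end of the path and C2-O7 measuring 1.44 Å at the product end of the path. In what comes next, charges and Wiberg bond orders are from GFN2-xTB. The two forming bonds show a bond order of 0.30 for C8-C4 at the saddle point and a bond order of 0.22 for C2-O7. For the old bonds, the optimised structure shows a bond order of 1.65 for C8-C2, a bond order of 2.10 for C4-N5 and a bond order of 1.35 for N5-O7.

Now the energies. For what comes below, barriers count from the separate molecules, in gas-phase electronic energy. How large is the barrier? The calculation finds a barrier of 7.9 kcal/mol. For the step as a whole, the computed figure is a reaction energy that comes to -50.6 kcal/mol between the separated, relaxed molecules of the two sides. The barrier is that of a single initial conformer.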